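`CC[N+:5](=[CH2:2])[O-:8].O=C1OC[CH:1]=[CH:7]1>>CC[N:5]1[CH2:2][C@@H:7]2C(=O)OC[C@@H:1]2[O:8]1`

`c1ccc([N+:5](=[CH2:2])[O-:8])cc1.O=C1OC[CH:1]=[CH:7]1>>O=C1OC[C@H:1]2[O:8][N:5](c3ccccc3)[CH2:2][C@@H:7]12`

Each of the two reactions drawn here, read from left to right, is a 1,3-dipolar cycloaddition of a nitrone to an alkene.

One group is swapped between the two structures: the ethyl member has an ethyl group on the nitrogen N5 of the nitrone, and the phenyl member has a phenyl ring on that same nitrogen. The rest of the drawing is shared. The nitrone in each is a three-atom chain: the methylene carbon C2 is double-bonded to N5, which bears the formal positive charge, and on the other side of N5 stands O8, which bears the formal negative charge. The alkene partner is the same molecule in both members, a five-membered unsaturated lactone. Its ring holds the carbonyl carbon, the ring oxygen, a methylene carbon and the double bond C7-C1, with C7 attached to the carbonyl carbon and C1 attached to the methylene carbon. In both members C2-C7 forms and O8-C1 forms. C2-N5 drops to a single bond, and C7-C1 drops to a single bond. The swapped group sits directly on N5. That atom takes no new bond of its own; it stands between C2 and O8, the two nitrone atoms that do. Each product is a bicycle: a new five-membered ring of N5, C2, C7, C1 and O8 is fused to the lactone along C7-C1, and the formal charges are gone. The ethyl or phenyl group stays on the ring nitrogen N5.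

A barrier means, for both members, the height above the separated molecules; the geometries come from B3LYP-D3(BJ)/def2-SVP for both levels; no lower barrier is named where the two lie within 1.0 kcal/mol; electronic energy and the gas phase apply to every barrier here. The members are compared by their endo transition states, and the exo ones are left out.

At M06-2X/def2-TZVP the calculation gives 9.5 kcal/mol for the ethyl member and 6.4 kcal/mol for the phenyl member; between the two lies a gap of 3.1 kcal/mol, the phenyl member being the lower.

The barriers at ωB97M-V/def2-TZVP are 8.9 kcal/mol for the ethyl member and 5.7 kcal/mol for the phenyl member, a gap of 3.2 kcal/mol with the phenyl member as the lower.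

The barriers move by -0.6 kcal/mol for the ethyl member and by -0.7 kcal/mol for the phenyl member between M06-2X/def2-TZVP and ωB97M-V/def2-TZVP; the gap between the two, counted as the phenyl member's barrier less the ethyl member's, changes from -3.1 kcal/mol to -3.2 kcal/mol, by 0.1 kcal/mol.

Over 268 counted pairs, made of 330 reactions of this class, by size, the median move is 0.7 kcal/mol for a barrier and 0.2 kcal/mol for a gap, and eight gaps of ten move by 0.5 kcal/mol or less; among the 170 pairs with a called gap at M06-2X/def2-TZVP the order is the same at ωB97M-V/def2-TZVP for 159, the other way round for none and too close to call for 11; this pair is one of those counted.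

With a further pair of the class in view, what the gap is at M06-2X/def2-TZVP serves as the estimate at ωB97M-V/def2-TZVP, and eight of ten stay within 0.5 kcal/mol of that; a barrier by itself moves by 0.7 kcal/mol in the median, at least twice as far as a gap (0.2 kcal/mol); how true either level is lies outside these numbers.

For this pair the gap's move is 0.1 kcal/mol: within the 0.5 kcal/mol that covers eight cases of ten; the order of the two holds, with the phenyl member the lower at M06-2X/def2-TZVP as at ωB97M-V/def2-TZVP.

How often such an estimate holds was counted on some computed cases of the class; for further cases it may hold less often.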